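`[H]/N=C(N)/[C:7](C)=[C:9](\[NH2:5])[CH2:8]C`

The bond to be made, C8-C7, and the bond to be broken, C8-C9, are read off the step `[H]/N=C(N)/[C:7](C)=[C:9](\[NH2:5])[CH2:8]C>>[H]/N=C(\N)[C:7](C)([C-:9]=[NH2+:5])[CH2:8]C`. The steps of its class are taken from two public data sets and computed anew: those in which the same pattern of bonds between the same elements forms, breaks and changes in order.

The reactant is an open-chain tetrasubstituted alkene, and its double bond joins C7 and C9. C7 carries a methyl group and an amidine group, whose central carbon bears an imine nitrogen with one hydrogen and an amino nitrogen. C9 carries the amino nitrogen N5, with its two hydrogens, and the methylene carbon C8. C8 is the attached end of an ethyl group, and the other end of that group is a methyl group. Neither alkene carbon bears a hydrogen. Both nitrogens of the amidine group lie outside the set of labelled atoms, and so does the methyl group on C7. The step is a shift of the ethyl group between neighbouring carbons: C8-C9 breaks and C8-C7 forms, with the methyl group of the ethyl unit carried along on C8. In the same step, C9-C7 drops to a single bond and C9-N5 rises to a double bond. At the saddle point, C7, C8 and C9 form a three-membered ring, and C9-N5 lies outside that ring. New in the product is a quaternary carbon, C7, which bears the ethyl group alongside its methyl group, its amidine group and C9. C9 now has only two neighbours, C7 and N5, and carries a formal negative charge. N5 keeps its two hydrogens and carries a formal positive charge.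

On geometries from B3LYP-D3(BJ)/def2-SVP throughout: electronic energies in the gas phase, with barriers from the minimum at the reactant end of the path. The barrier of this step: 83.8 kcal/mol at M06-2X/def2-TZVP; 82.9 kcal/mol at ωB97M-V/def2-TZVP; the move, -0.9 kcal/mol. Among the 116 steps of its class computed alike the median move is -0.3 kcal/mol; between -1.1 kcal/mol and +0.6 kcal/mol lie eight of ten: this step lies inside that span. The class's median move, -0.3 kcal/mol, is small: what counts on a next step of this class computed alike is the allowance: the barrier at M06-2X/def2-TZVP with the median added came within 0.9 kcal/mol of the barrier at ωB97M-V/def2-TZVP in eight of ten or more of these steps. For this step too the sum came within the allowance: 83.5 kcal/mol, 0.6 kcal/mol from its barrier at ωB97M-V/def2-TZVP; with nothing added the two barriers lie 0.9 kcal/mol apart; this step is one of the 116 steps counted.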